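Read the groups on and beside the reacting atoms straight off the drawing: `[N-:8]=[N+:1]=[O:3].CC(=O)[C:2]1=[CH:9]C(=O)C=CC1=O>>CC(=O)[C@:2]12C(=O)C=CC(=O)[C@H:9]1[N:8]=[N:1][O:3]2`. The step drawn here, read from left to right, is a 1,3-dipolar cycloaddition of nitrous oxide to an alkene. The alkene partner is a quinone: a six-membered carbon ring with two ring ketone groups opposite each other and two carbon-carbon double bonds. The reacting double bond joins C2 and C9. C2 carries the acetyl group, has one ring carbonyl carbon as its neighbour and bears no hydrogen. C9 carries one hydrogen and has the other ring carbonyl carbon as its neighbour. Each end of this double bond therefore sits next to a ring ketone group, and C2 also bears the ketone group of the acetyl substituent. The second ring double bond, between two unlabelled carbons that each carry a hydrogen, is drawn unchanged in the product.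

Nitrous oxide is a chain of three atoms: N8 at one end with a formal negative charge, N1 in the middle with a formal positive charge, and O3 at the other end. As drawn, N1 is double-bonded to both N8 and O3. The two ends of this chain are the atoms that bond to the alkene. O3 forms a new bond to C2, the carbon with the acetyl group. N8 forms a new bond to C9, the carbon with the hydrogen. O3-N1 drops to a single bond, and C2-C9 drops to a single bond.

The product has a new ring through C2, O3, N1, N8 and C9, fused to the carbon ring along C2-C9, with a double bond drawn between N8 and N1 and no formal charges. C2 now bears O3 beside its acetyl group, C9 bears N8 beside its hydrogen, and both are drawn as stereocentres.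

In this class two molecules meet at the saddle point; level, geometries and harmonic frequencies: B3LYP-D3(BJ)/def2-SVP, gas phase; both barriers count from the separated molecules. Zero-point energy is what a molecule's vibrations keep at absolute zero; a barrier takes in its change from starting point to saddle point. 24.8 kcal/mol in electronic energy, 25.3 kcal/mol with zero-point energy: a correction of +0.5 kcal/mol. In the 76 reactions counted for this class the median correction is +0.8 kcal/mol, four in five from +0.5 kcal/mol to +1.1 kcal/mol. Among these reactions a correction of +0.8 kcal/mol brought the electronic barrier to the one with zero-point energy, within a margin of 0.3 kcal/mol, in at least four cases in five. For this reaction the sum is 25.6 kcal/mol, the computed barrier 25.3 kcal/mol: a gap of 0.3 kcal/mol, inside the margin.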